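`[H]/N=[C:7](/[O:2][CH3:8])[N:9](C)N`

Which of the bonds C8-N9, C8-O2, N9-C7 and C7-O2 are made, and which are broken, in `[H]/N=[C:7](/[O:2][CH3:8])[N:9](C)N>>C[N:9](N)[CH3:8].N=[C:7]=[O:2]`? In this step a carbon-nitrogen bond forms, a carbon-nitrogen bond breaks, a carbon-oxygen bond breaks and a carbon-oxygen single bond becomes a double bond; the steps of its class, steps that start from one molecule, taken from two public data sets and computed anew, all share this pattern of bonds between the same elements. The sorting looks at the changing bonds and at which of them share an atom, at nothing beyond in the molecule; the members hold up to 10 non-hydrogen atoms.

What does the reactant carry at the reacting atoms? It is built round C7, a carbon with three neighbours. One is a nitrogen bearing a single hydrogen, joined to C7 by a double bond. The second is O2, joined to C7 by a single bond and bearing the methyl carbon C8, so O2 and C8 make up a methoxy group. The third is N9, which bears a methyl group and an amino group besides C7.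

What becomes of these bonds? The methyl carbon C8 passes from O2 to N9: C8-O2 breaks and C8-N9 forms. N9-C7 breaks, and C7-O2 rises to a double bond. At the saddle point C8, O2, C7 and N9 form a ring of four atoms.

What is new in the products? One molecule has become two. In dimethylhydrazine, N9 now bears two methyl groups and its amino group. In isocyanic acid, C7 bears a double bond to O2 and a double bond to its nitrogen.

Barriers from the minimum at the reactant end of the path, in electronic energy, in the gas phase, on geometries optimised at B3LYP-D3(BJ)/def2-SVP. The barrier of this step: 73.1 kcal/mol at B3LYP/def2-SVP; 71.1 kcal/mol at B3LYP-D3(BJ)/def2-SVP; the move, -2.0 kcal/mol. The 128 steps of its class computed alike show -0.9 kcal/mol in the median for that change, eight of ten between -2.0 kcal/mol and -0.4 kcal/mol: this step lies at the lower edge of that span. The class moves by -0.9 kcal/mol in the median, by less than its allowance; on a single step the median may help or not; for a next step computed alike expect the barrier at B3LYP-D3(BJ)/def2-SVP within 1.1 kcal/mol of its barrier at B3LYP/def2-SVP plus the class's median: the sum lay that near in eight of ten or more of the steps counted. If nothing is added, this step's barrier at B3LYP/def2-SVP is 2.0 kcal/mol off the one at B3LYP-D3(BJ)/def2-SVP; the class's median added gives a sum of 72.2 kcal/mol, 1.1 kcal/mol away: within the allowance. This step is itself among the 128 steps counted.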